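Note to self, diazo step. Read the drawing atom by atom: `[CH2:4]=[N+:9]=[N-:5].C[C:8]#[C:7]c1ccccc1>>C[C:8]1=[C:7](c2ccccc2)[CH2:4][N:9]=[N:5]1`. C4 is a methylene end, with two hydrogens and a double bond to N9. N9 carries the formal plus charge, and N5, the terminal nitrogen, carries the formal minus charge. In the alkyne the triple bond joins C7 and C8. C7 carries the phenyl ring, C8 carries the methyl group, and neither of these two carbons has a hydrogen.

The step drawn here, read from left to right, is a 1,3-dipolar cycloaddition of a diazo compound to an alkyne.

Now the bookkeeping from the drawing. Two bonds form. C4-C7 joins the methylene carbon to the phenyl-bearing carbon, and N5-C8 joins the terminal nitrogen to the methyl-bearing carbon. C4-N9 drops to a single bond. C7-C8 is triple on the left of the arrow and double on the right. Going around the new ring as drawn, the atoms are C4, N9, N5, C8, C7, which makes a five-membered ring with one carbon-carbon and one nitrogen-nitrogen double bond. The formal charges are gone on the right. C4 still has its two hydrogens there, and the phenyl ring and the methyl group stay on their carbons.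

Two things are open from here on: the height of the climb and the place of its top. Conventions come before any energy. Unless the sentence names something else, read every energy as electronic energy at B3LYP-D3(BJ)/def2-SVP in the gas phase and every barrier as measured from the complex of the two partners. By bond order is meant the Wiberg bond order in the IAO basis, by charge the IAO charge.

On to the path, with an eye on the pair C4-C7 and N5-C8 partway up the climb. 24% into the stretch of the path in which the bonds change, the electronic energy at B3LYP-D3(BJ)/def2-SVP in the gas phase stands at 20.7 kcal/mol above the complex of the two partners; C4-C7 is 2.34 Å long (bond order 0.21), N5-C8 is 2.37 Å long (0.19).

How high is the barrier? The climb comes out as a barrier of 21.4 kcal/mol in electronic energy above the complex of the two partners at B3LYP-D3(BJ)/def2-SVP in the gas phase. Beside it stands a barrier of 22.8 kcal/mol in electronic energy above the complex of the two partners at ωB97M-V/def2-TZVP//B3LYP-D3(BJ)/def2-SVP in the gas phase.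

Where does the transition state lie? 31% of the stretch of the path in which the bonds change lies before the transition state.

And how far have the two forming bonds come there? The two forming bonds have made 26% of their change in bond order at the transition state, on average: by that measure (under 40% early, over 60% late) it is early; where it lies on the way, in per cent of the stretch, is another measure. Along the path the bonds change in one stage.

Past the top, back to C4-C7 and N5-C8, the pair that closes the ring. 77% into the stretch of the path in which the bonds change, the electronic energy at B3LYP-D3(BJ)/def2-SVP in the gas phase stands at 14.3 kcal/mol below the complex of the two partners; C4-C7 is 1.66 Å long (bond order 0.90), N5-C8 is 1.84 Å long (0.79). The point at 77% of that stretch is not the path's end: its energy stands 33.8 kcal/mol above the minimum at the product end of the path. The calculation gives a reaction energy that comes to -48.1 kcal/mol in electronic energy between the minima at the two ends of the path at B3LYP-D3(BJ)/def2-SVP in the gas phase.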